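Which groups sit on the reacting atoms of `C[C:3](=[CH2:7])[O:5][CH2:6]/[CH:1]=[CH:8]/c1ccc(Cl)cc1>>C[C:3]([CH2:7][C@H:8](c1ccc(Cl)cc1)[CH:1]=[CH2:6])=[O:5]`? C3 carries a methyl group, is bonded to O5 and is doubly bonded to the methylene end C7. O5 is joined to the methylene C6, and C6 is joined to C1, which is doubly bonded to C8. C8 carries the para-chlorophenyl group.

As drawn, from left to right, this step is a Claisen-type [3,3]-sigmatropic rearrangement of an allyl vinyl or allyl aryl ether, sulfide or amine.

Which bonds change? C7-C8 forms and O5-C6 breaks. In the drawn structures C3-O5 and C6-C1 each rise to a double bond, while C7-C3 and C1-C8 each drop to a single bond. In the calculation the saddle point holds C3, C7, C8, C1, C6 and O5 in a ring of six atoms, shaped as a chair.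

What should the substituents do to the climb? The forecaster reasoned that partial radical or cationic character at C8 would spread into the aryl ring. The methyl group on C3 was thought to add a small stabilisation of the developing ketone. The forecaster expected these two groups to lower the barrier beneath that of an unsubstituted ether.

And how far should the step run downhill? The forecaster judged the trade of a carbon-oxygen single bond and a carbon-carbon double bond for a carbon-oxygen double bond and a carbon-carbon single bond to be strongly favourable. It thought the loss of conjugation between the aryl ring and the double bond would reduce that gain slightly.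

How high is the saddle point, then? Unless something else is named, an energy here is an electronic energy at ωB97M-V/def2-TZVP on geometries from B3LYP-D3(BJ)/def2-SVP in the gas phase and a barrier is counted from the reactant at its lowest located minimum. The climb comes out as a 32.7 kcal/mol barrier at ωB97M-V/def2-TZVP//B3LYP-D3(BJ)/def2-SVP in the gas phase, in electronic energy, above the reactant at its lowest located minimum. The blind forecast of 26.0 kcal/mol for the barrier in electronic energy above the reactant at its lowest located minimum at ωB97M-V/def2-TZVP//B3LYP-D3(BJ)/def2-SVP in the gas phase lies 6.7 kcal/mol under the calculated value.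

What do other levels make of the same saddle point? The barrier in electronic energy above the reactant at its lowest located minimum in the gas phase, always with the saddle point and the minima on both sides as optimised at B3LYP-D3(BJ)/def2-SVP, comes to 27.5 kcal/mol at B3LYP-D3(BJ)/def2-SVP, 25.5 kcal/mol at B3LYP-D3(BJ)/def2-TZVP, 31.4 kcal/mol at ωB97X-D/6-311+G(d,p), 34.5 kcal/mol at ωB97X-D/def2-SVP and 32.7 kcal/mol at ωB97M-V/def2-TZVP. Taking the geometry's own level as the starting point, from B3LYP-D3(BJ)/def2-SVP to B3LYP-D3(BJ)/def2-TZVP//B3LYP-D3(BJ)/def2-SVP the barrier, counted from the reactant at its lowest located minimum, falls by 2.0 kcal/mol; both barriers are in electronic energy in the gas phase. With the first of the two other functionals in view, from B3LYP-D3(BJ)/def2-SVP to ωB97X-D/6-311+G(d,p)//B3LYP-D3(BJ)/def2-SVP the barrier, counted from the reactant at its lowest located minimum, rises by 3.9 kcal/mol; both barriers are in electronic energy in the gas phase. From B3LYP-D3(BJ)/def2-SVP to ωB97X-D/def2-SVP//B3LYP-D3(BJ)/def2-SVP the barrier, counted from the reactant at its lowest located minimum, rises by 7.0 kcal/mol; both barriers are in electronic energy in the gas phase.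

Where does the step lead? C3 ends as a ketone carbon bearing the methyl group, C7 as a methylene between C3 and C8, and C6 as the end of a new double bond to C1. The calculation finds a -17.3 kcal/mol reaction energy at ωB97M-V/def2-TZVP//B3LYP-D3(BJ)/def2-SVP in the gas phase, in electronic energy, between the reactant and the product, each at its lowest located minimum. The blind forecast of -20.0 kcal/mol for the reaction energy in electronic energy between the reactant and the product, each at its lowest located minimum at ωB97M-V/def2-TZVP//B3LYP-D3(BJ)/def2-SVP in the gas phase lies 2.7 kcal/mol under the calculated value. The path shows a -18.8 kcal/mol reaction energy at ωB97M-V/def2-TZVP//B3LYP-D3(BJ)/def2-SVP in the gas phase, in electronic energy, between the minima at the two ends of the path. The path also shows a -16.0 kcal/mol reaction energy at B3LYP-D3(BJ)/def2-SVP in the gas phase, in electronic energy, between the minima at the two ends of the path.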